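In `FC(F)/[CH:5]=[CH:6]/[CH2:1][B:4]1OCCO1>>FC(F)[C@H:5]([CH:6]=[CH2:1])[B:4]1OCCO1`, B4-C5 forms. In the same step, B4-C1 breaks. The step drawn here, read from left to right, is a 1,3-borotropic shift of an allylboron compound. The reactant is built on a chain of three labelled carbon atoms with boron on one end of it. C1 is a methylene carbon: it carries two hydrogens and has single bonds to B4 and to C6. C6 bears one hydrogen and is double-bonded to C5. C5 bears one hydrogen and a difluoromethyl group, whose carbon holds two fluorine atoms and one hydrogen. The double bond between C5 and C6 is drawn trans. B4 stands in a five-membered ring with two oxygen atoms and two methylene carbons, and it has three bonds: two to those oxygens and one to C1. That ring is drawn the same on both sides of the arrow. The difluoromethyl group is also unchanged, and every hydrogen stays on its carbon. Two other bonds change their order in the same step: C1-C6 rises to a double bond, and C6-C5 drops to a single bond. New in the product are the B4-C5 bond and the double bond between C1 and C6. C5 is now a stereocentre, drawn with one configuration, and bears hydrogen, the difluoromethyl group, the boron of the ring and C6. C1 is now the methylene end of a vinyl group and has no bond to boron. Both barriers are electronic energies in the gas phase, counted from the reactant at its lowest located minimum, on geometries from B3LYP-D3(BJ)/def2-SVP. 40.0 kcal/mol at M06-2X/def2-TZVP, 41.6 kcal/mol at ωB97M-V/def2-TZVP: this step's barrier moves by +1.6 kcal/mol between the two. Its class, 131 steps computed alike, has a median of +1.5 kcal/mol for that change, with eight of ten from +1.2 kcal/mol to +1.8 kcal/mol: this step lies inside that span. A next step of this class computed alike: its barrier at M06-2X/def2-TZVP plus the class's median, give or take 0.3 kcal/mol, is what to expect at ωB97M-V/def2-TZVP: it held in eight of ten or more of these steps. For this step the sum is 41.5 kcal/mol and the barrier at ωB97M-V/def2-TZVP 41.6 kcal/mol: 0.1 kcal/mol apart, within the allowance; without the median added the miss is 1.6 kcal/mol; this step is one of the 131 steps counted.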